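I start with the ring of five atoms in which the bonds change, and I write the step down: `COC(=O)[CH:5]=[N+:2]=[N-:4].FC(F)(F)[C:7]#[N:8]>>COC(=O)[C@@H:5]1[N:2]=[N:4][N:8]=[C:7]1C(F)(F)F`. Going round, the ring runs C5, N2, N4, N8, C7. As drawn, from left to right, this step is a 1,3-dipolar cycloaddition of a diazo compound to a nitrile. Two bonds form. C5-C7 forms between the diazo carbon and the nitrile carbon. N4-N8 forms between the end nitrogen of the diazo group and the nitrile nitrogen. C5-N2 drops to a single bond. C7-N8 is drawn triple on the left and double on the right. The ester group stays on C5, and the trifluoromethyl group stays on C7.

How high is this saddle point? Is there one number for it? What happens when I change the kind of energy? What happens when I change the level on the same geometries?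

I fix the convention now: barriers are counted from the separated molecules; unless something else is named they are given in electronic energy, in the gas phase, at ωB97M-V/def2-TZVP//B3LYP-D3(BJ)/def2-SVP. On that footing the calculation gives a barrier of 17.3 kcal/mol in electronic energy above the separated molecules at ωB97M-V/def2-TZVP//B3LYP-D3(BJ)/def2-SVP in the gas phase.

Now the kinds of energy, one at a time. Zero-point energy is the vibrational energy that a molecule keeps even at absolute zero. With that term included, I have a barrier of 18.4 kcal/mol in electronic energy with zero-point energy above the separated molecules at ωB97M-V/def2-TZVP//B3LYP-D3(BJ)/def2-SVP in the gas phase. I note the shift as well: going from electronic energy to electronic energy with zero-point energy at B3LYP-D3(BJ)/def2-SVP in the gas phase raises the barrier, counted from the separated molecules, by 1.1 kcal/mol.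

Next I write down a barrier of 17.9 kcal/mol in enthalpy above the separated molecules at ωB97M-V/def2-TZVP//B3LYP-D3(BJ)/def2-SVP in the gas phase. Its shift is plain too: going from electronic energy to enthalpy at B3LYP-D3(BJ)/def2-SVP in the gas phase moves the barrier, counted from the separated molecules, by 0.6 kcal/mol, which counts as about the same.

Then I note a barrier of 30.7 kcal/mol in free energy (harmonic, 1 atm) above the separated molecules at ωB97M-V/def2-TZVP//B3LYP-D3(BJ)/def2-SVP in the gas phase, and going from electronic energy to free energy (harmonic, 1 atm) at B3LYP-D3(BJ)/def2-SVP in the gas phase raises the barrier, counted from the separated molecules, by 13.4 kcal/mol.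

Now I change the treatment of the low modes. That gives a barrier of 31.5 kcal/mol in free energy (low modes after Grimme, 1 atm) above the separated molecules at ωB97M-V/def2-TZVP//B3LYP-D3(BJ)/def2-SVP in the gas phase, and going from electronic energy to free energy (low modes after Grimme, 1 atm) at B3LYP-D3(BJ)/def2-SVP in the gas phase raises the barrier, counted from the separated molecules, by 14.2 kcal/mol.

The standard state is the last thing I change. With the harmonic treatment I get a barrier of 28.8 kcal/mol in free energy (harmonic, 1 M) above the separated molecules at ωB97M-V/def2-TZVP//B3LYP-D3(BJ)/def2-SVP in the gas phase, and going from electronic energy to free energy (harmonic, 1 M) at B3LYP-D3(BJ)/def2-SVP in the gas phase raises the barrier, counted from the separated molecules, by 11.5 kcal/mol. With the low modes after Grimme I get a barrier of 29.6 kcal/mol in free energy (low modes after Grimme, 1 M) above the separated molecules at ωB97M-V/def2-TZVP//B3LYP-D3(BJ)/def2-SVP in the gas phase, and going from electronic energy to free energy (low modes after Grimme, 1 M) at B3LYP-D3(BJ)/def2-SVP in the gas phase raises the barrier, counted from the separated molecules, by 12.3 kcal/mol.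

Next I hold the geometries fixed and change the level. In the calculation, on the geometries optimised at B3LYP-D3(BJ)/def2-SVP, the saddle point's and those of the minima on both sides, the barrier in electronic energy above the separated molecules in the gas phase comes to 12.8 kcal/mol at B3LYP-D3(BJ)/def2-SVP, 17.7 kcal/mol at B3LYP/6-31G(d), 20.0 kcal/mol at ωB97X-D/def2-TZVP and 17.3 kcal/mol at ωB97M-V/def2-TZVP. I take the shifts one by one. For the smaller basis, going from B3LYP-D3(BJ)/def2-SVP to B3LYP/6-31G(d)//B3LYP-D3(BJ)/def2-SVP, in electronic energy in the gas phase, raises the barrier, counted from the separated molecules, by 4.9 kcal/mol (this shift includes the effect of dropping the dispersion correction). For the range-separated functional, going from B3LYP-D3(BJ)/def2-SVP to ωB97X-D/def2-TZVP//B3LYP-D3(BJ)/def2-SVP, in electronic energy in the gas phase, raises the barrier, counted from the separated molecules, by 7.2 kcal/mol.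

Where does the step lead? The step has a reaction energy in electronic energy between the minima at the two ends of the path at B3LYP-D3(BJ)/def2-SVP in the gas phase that comes to -3.3 kcal/mol. It also has a reaction energy in electronic energy between the minima at the two ends of the path at ωB97M-V/def2-TZVP//B3LYP-D3(BJ)/def2-SVP in the gas phase that comes to -8.0 kcal/mol.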